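`C[C:3](=[O:2])[O:9][C@@H:1](c1cccc(C#N)c1)[CH3:4]`

Start with C1, the carbon next to the benzene ring, and ask what it carries. C1 holds one hydrogen, the ester oxygen O9, the methyl carbon C4 and the ring, which has a cyano group in the meta position. Here is the reaction as drawn: `C[C:3](=[O:2])[O:9][C@@H:1](c1cccc(C#N)c1)[CH3:4]>>C[C:3]([OH:2])=[O:9].N#Cc1cccc([CH:1]=[CH2:4])c1`. As drawn, from left to right, this step is an ester pyrolysis (syn elimination of an acid from a carboxylic or carbonic ester).

What is the reactant, then? It is an acetate ester, and C1 is a stereocentre as drawn. O9 links C1 to the carbonyl carbon C3, and C3 also bears a methyl group and the carbonyl oxygen O2. Now look at C4: it carries three hydrogens, and H4 is one of them.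

Where does H4 go? It goes to O2: H4-O2 forms and H4-C4 breaks. And what leaves C1? The ester oxygen does, as C1-O9 breaks. Trace the atoms involved and you get H4, O2, C3, O9, C1 and C4; at the saddle point these reacting atoms form a ring of six atoms.

Which bonds change their order? C4-C1 rises to a double bond, so one product is an alkene: C4 is now a methylene end, and C1 bears one hydrogen and the cyano-substituted ring, with its stereocentre gone. O9-C3 rises to a double bond and C3-O2 drops to a single bond, so the other product is acetic acid, with O2 as its hydroxyl oxygen bearing H4 and O9 as its carbonyl oxygen. The cyano group and the ring keep all their bonds.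

Barriers from the reactant at its lowest located minimum, in electronic energy, in the gas phase, on geometries optimised at B3LYP-D3(BJ)/def2-SVP. This step's barrier is 53.5 kcal/mol at M06-2X/def2-TZVP and 50.8 kcal/mol at ωB97M-V/def2-TZVP: it moves by -2.7 kcal/mol. The class's own record, 151 steps computed alike: a median move of -2.5 kcal/mol, eight of ten from -2.8 kcal/mol to -1.5 kcal/mol: this step lies inside that span. For a next step of this class computed alike: add the class's median to the barrier at M06-2X/def2-TZVP and allow for 1.0 kcal/mol: in eight of ten or more of these steps the sum lay that near the barrier at ωB97M-V/def2-TZVP. For this step too the sum came within the allowance: 51.0 kcal/mol, 0.2 kcal/mol from its barrier at ωB97M-V/def2-TZVP; without the median added the miss is 2.7 kcal/mol; this step is itself among the 151 steps counted.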